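Student: In `C[NH:5][C:2](=[O:9])[CH:3](C)[CH3:4]>>C/[N:5]=[C:2]1\[O:9][C@@H:3]1C.[CH4:4]`, what happens to each bond between the amide and the saddle point, and how high is the climb?

Tutor: Look at the drawing before anything else. The reactant `C[NH:5][C:2](=[O:9])[CH:3](C)[CH3:4]` is a secondary amide. N5 carries a methyl group and the hydrogen H5, and it is bonded to the carbonyl carbon C2, which bears O9. On the other side of C2 sits C3, a carbon with one hydrogen and two methyl groups, one of them C4. On the product side stand `C/[N:5]=[C:2]1\[O:9][C@@H:3]1C` and `[CH4:4]`. In the first of these, C2, O9 and C3 make a three-membered ring, and N5 is drawn with a double bond to C2. The second is methane. Reading the two drawings side by side, C4-H5 forms and O9-C3 forms, while N5-H5 breaks and C3-C4 breaks. N5-C2 rises to a double bond, and C2-O9 drops to a single bond. The reacting atoms form a ring of six at the saddle point.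

What would one expect from the drawings alone? The forecaster reasoned that the barrier should be very high, because an unactivated carbon-carbon single bond has to be cut. It argued that the amide's stabilisation would be given up and that the methyl group would have to reach across to the hydrogen on nitrogen. The forecaster pictured the methyl group as largely detached from C3, with some anionic character, and it thought that O9 would attack C3 from the opposite side in the manner of an internal substitution. The forecaster inferred that the oxygen-carbon contact should be strongly contracted at the saddle point. It reasoned that the hydrogen handover would be the easy part, so the nitrogen-hydrogen bond should be only slightly stretched. The forecaster concluded that the ring closure would be further along than the cleavage at nitrogen.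

The data set of Grambow, Pattanaik and Green gives the saddle point and the energies at B97-D3/def2-mSVP: enthalpies in the gas phase, each side as the set optimised it, the molecules of a side together as one complex. Ours, at B3LYP-D3(BJ)/def2-SVP on the set's geometries, are the bond orders (Wiberg, IAO basis), the IAO charges and any energy named at that level. The set checked that the motion of the imaginary mode fits the bonds that change, and it reports no path followed down from the saddle point.

The optimised saddle point has lengths of 1.26 Å for C4-H5 and 2.20 Å for O9-C3 and 1.50 Å for N5-H5 and 2.23 Å for C3-C4 at the transition state. For the hydrogen on nitrogen, the forecast of 1.10 Å for N5-H5 is 0.40 Å shorter than the calculated value. On the closing ring bond, the forecast of 1.75 Å for O9-C3 is 0.45 Å shorter than the calculated value.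

How far has each bond come? In terms of bond order, N5-H5 has made 68% of its change in bond order, and C3-C4 has made 64% of its change in bond order. On the forming side, C4-H5 has made 58% of its change in bond order, and O9-C3 has made 22% of its change in bond order. The forecast that O9-C3 would be further along than N5-H5 at the transition state does not hold: at the transition state, N5-H5 is further along than O9-C3; by the shares of their change, 68% for N5-H5 and 22% for O9-C3. The overall measure is a synchronicity of 0.81 at the transition state, and this is a central transition state.

Now the energies. The calculation finds an 81.9 kcal/mol barrier above the reactant. Set against that number, the blind forecast of 100.0 kcal/mol for the barrier lies 18.1 kcal/mol over the calculated value. Comparing the two sides yields a 48.0 kcal/mol reaction energy. For the way back there is a reverse barrier above the products' complex that comes to 33.9 kcal/mol.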